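The bonds to be made and broken stand in the labels of this reaction: `FC(F)(F)[C:4]#[N+:1][O-:2].c1coc([C:3]#[N:7])n1>>FC(F)(F)[c:4]1[n:1][o:2][c:3](-c2ncco2)[n:7]1`. The step drawn here, read from left to right, is a 1,3-dipolar cycloaddition of a nitrile oxide to a nitrile.

Two bonds form, C4-N7 and O2-C3, and no bond is lost outright in the drawing. C4-N1 drops from a triple to a double bond, and N7-C3 does the same. N1-O2 is drawn as a single bond on both sides of the arrow.

The left-hand molecule is trifluoroacetonitrile oxide, with its three reacting atoms in a chain: C4, N1, O2. C4 carries the trifluoromethyl group. N1 carries a formal positive charge, and O2 carries a formal negative charge.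

The right-hand molecule is an oxazole with a cyano group. Its ring has five atoms: one oxygen, one nitrogen and three carbons. The cyano group stands on the ring carbon between the ring oxygen and the ring nitrogen. The carbon of the cyano group is C3 and its nitrogen is N7, and neither bears a formal charge. The atoms of the oxazole ring have no labels, and the ring appears unchanged on both sides of the arrow.

The product is an oxadiazole, a new ring of five atoms that runs C4, N1, O2, C3, N7 and back to C4. It has no formal charges. C4 now bears the trifluoromethyl group and ring bonds to N1 and N7, while C3 bears the oxazole ring and ring bonds to O2 and N7.

B3LYP-D3(BJ)/def2-SVP, gas phase, for energies, geometries and harmonic frequencies alike; in this class two molecules meet at the saddle point, and both barriers count from the separated molecules. Vibrations keep half a quantum each even at absolute zero: the zero-point energy; its change on the way to the saddle point goes into the barrier. 11.0 kcal/mol in electronic energy, 11.2 kcal/mol with zero-point energy: a correction of +0.2 kcal/mol. 56 reactions counted for the class: a median correction of +0.7 kcal/mol, four in five between +0.4 kcal/mol and +1.2 kcal/mol. A margin of 0.5 kcal/mol around the electronic barrier plus 0.7 kcal/mol took in at least four in five of these reactions: keep it for a further reaction. Here: 11.7 kcal/mol by the sum, 11.2 kcal/mol by the calculation: 0.5 kcal/mol apart, inside the margin.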